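What number is "the barrier" of the step `Br[C:4]([CH:6]=[CH2:3])=[CH2:9].C[C:2](C1CC1)=[S:1]>>C[C@@:2]1(C2CC2)[CH2:3][CH:6]=[C:4](Br)[CH2:9][S:1]1`, and how does it depend on the level of theory?

Start with the structures. Bromine sits on C4, an inner carbon of the diene, next to the methylene end C9. The other inner carbon, C6, carries one hydrogen and stands next to the methylene end C3. The thiocarbonyl carbon C2 bears a methyl group and a cyclopropyl group, and S1 is doubly bonded to C2 with no further group on it.

The step drawn here, read from left to right, is a hetero-Diels-Alder reaction of a diene with a thiocarbonyl compound.

Two bonds form: C3-C2 and C9-S1. C6-C4 rises to a double bond. C3-C6 drops to a single bond, C4-C9 drops to a single bond, and C2-S1 drops to a single bond. The product holds a ring of six atoms, S1, C2, C3, C6, C4 and C9, with the bromine on C4. At the transition state the reacting atoms form a ring of six, exo with the cyclopropyl group as reference.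

Two questions stay open. How high does this saddle point lie? And what happens to that height when the same geometries are taken to other levels?

For the first question, unless the sentence names something else, read every energy as electronic energy at ωB97M-V/def2-TZVP on geometries from B3LYP-D3(BJ)/def2-SVP in the gas phase and every barrier as measured from the separated molecules. The step has a barrier of 15.8 kcal/mol in electronic energy above the separated molecules at ωB97M-V/def2-TZVP//B3LYP-D3(BJ)/def2-SVP in the gas phase.

Now the second question. With the saddle point and the minima on both sides kept as optimised at B3LYP-D3(BJ)/def2-SVP, the barrier in electronic energy above the separated molecules in the gas phase comes to 9.4 kcal/mol at B3LYP-D3(BJ)/def2-SVP, 9.6 kcal/mol at B3LYP-D3(BJ)/6-31G(d), 8.0 kcal/mol at PBE0-D3(BJ)/def2-SVP, 10.8 kcal/mol at PBE0-D3(BJ)/def2-TZVP and 15.8 kcal/mol at ωB97M-V/def2-TZVP.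

Each value can then be held against the level of the geometries. Changing the basis set within one functional comes first: going from B3LYP-D3(BJ)/def2-SVP to B3LYP-D3(BJ)/6-31G(d)//B3LYP-D3(BJ)/def2-SVP, in electronic energy in the gas phase, moves the barrier, counted from the separated molecules, by 0.2 kcal/mol: the two values count as about the same. Changing the functional at one basis set comes next: going from B3LYP-D3(BJ)/def2-SVP to PBE0-D3(BJ)/def2-SVP//B3LYP-D3(BJ)/def2-SVP, in electronic energy in the gas phase, lowers the barrier, counted from the separated molecules, by 1.4 kcal/mol. Changing both comes third: going from B3LYP-D3(BJ)/def2-SVP to PBE0-D3(BJ)/def2-TZVP//B3LYP-D3(BJ)/def2-SVP, in electronic energy in the gas phase, raises the barrier, counted from the separated molecules, by 1.4 kcal/mol.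

Where does the step lead? The path has a reaction energy of -27.7 kcal/mol in electronic energy between the minima at the two ends of the path at B3LYP-D3(BJ)/def2-SVP in the gas phase. The step ends with a reaction energy of -31.3 kcal/mol in electronic energy between the minima at the two ends of the path at ωB97M-V/def2-TZVP//B3LYP-D3(BJ)/def2-SVP in the gas phase.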